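How high is the barrier of this step, and how far does that number differ from one level of theory to another?

Start with the drawing: `CO[c:5]1nc[cH:2][n:9][n:6]1.CC(=O)OCC[C:7]#[CH:1]>>CO[c:5]1nc[cH:2][cH:1][c:7]1CCOC(C)=O.[N:9]#[N:6]`. In the six-membered ring, C5 carries the methoxy group and stands between N6 and a further ring nitrogen. C2 carries a hydrogen and is bonded to N9, and N9 is bonded to N6. In the alkyne, C1 is the end carbon with its hydrogen, and C7 carries a two-carbon chain that ends in the acetate ester group. So the methoxy-bearing C5 meets the chain-bearing C7, and C2 meets C1. Two bonds form, C5-C7 and C2-C1, and two break, C5-N6 and N9-C2. N6 and N9 leave as dinitrogen. What remains is a new six-membered ring with one nitrogen, and the methoxy group and the chain stand on neighbouring atoms, C5 and C7.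

As drawn, from left to right, this step is a Diels-Alder reaction of a triazine or pyridazine with an alkyne in which dinitrogen leaves in the same kinetic step. From the saddle point the path followed at this level leads down to the aromatic ring and dinitrogen and passes the bicyclic adduct's geometry without stopping at a minimum.

Now your question splits in two. How high does the saddle point stand, and what energy separates the two sides? And what does each further level give for those same structures? The saddle point and the minima on both sides were optimised at B3LYP-D3(BJ)/def2-SVP, and each further level in this answer is a single point on those structures.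

To begin, here the level is B3LYP-D3(BJ)/def2-SVP in the gas phase, energies are told in electronic energy and a barrier is measured from the separated molecules, save where something else is named. For the saddle point the calculation gives a barrier of 18.2 kcal/mol at B3LYP-D3(BJ)/def2-SVP in the gas phase, in electronic energy, above the separated molecules. The two sides of the step are separated by a -100.0 kcal/mol reaction energy at B3LYP-D3(BJ)/def2-SVP in the gas phase, in electronic energy, between the separate, relaxed molecules of the two sides.

Let us take the other functionals one at a time, and start with M06-2X/6-31G(d). The saddle point there carries a barrier of 20.5 kcal/mol at M06-2X/6-31G(d)//B3LYP-D3(BJ)/def2-SVP in the gas phase, in electronic energy, above the separated molecules. The two sides come with a -101.6 kcal/mol reaction energy at M06-2X/6-31G(d)//B3LYP-D3(BJ)/def2-SVP in the gas phase, in electronic energy, between the separate, relaxed molecules of the two sides, and from B3LYP-D3(BJ)/def2-SVP to M06-2X/6-31G(d)//B3LYP-D3(BJ)/def2-SVP the barrier, counted from the separated molecules, rises by 2.3 kcal/mol; both barriers are in electronic energy in the gas phase.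

What about a functional used with two basis sets? Take PBE0-D3(BJ)/def2-SVP, then PBE0-D3(BJ)/def2-TZVP. On the first basis set the saddle point carries a barrier of 15.4 kcal/mol at PBE0-D3(BJ)/def2-SVP//B3LYP-D3(BJ)/def2-SVP in the gas phase, in electronic energy, above the separated molecules. The two sides come with a -101.3 kcal/mol reaction energy at PBE0-D3(BJ)/def2-SVP//B3LYP-D3(BJ)/def2-SVP in the gas phase, in electronic energy, between the separate, relaxed molecules of the two sides, and from B3LYP-D3(BJ)/def2-SVP to PBE0-D3(BJ)/def2-SVP//B3LYP-D3(BJ)/def2-SVP the barrier, counted from the separated molecules, falls by 2.8 kcal/mol; both barriers are in electronic energy in the gas phase. On the second basis set the saddle point carries a barrier of 20.6 kcal/mol at PBE0-D3(BJ)/def2-TZVP//B3LYP-D3(BJ)/def2-SVP in the gas phase, in electronic energy, above the separated molecules. Its two sides come with a -98.4 kcal/mol reaction energy at PBE0-D3(BJ)/def2-TZVP//B3LYP-D3(BJ)/def2-SVP in the gas phase, in electronic energy, between the separate, relaxed molecules of the two sides, and from B3LYP-D3(BJ)/def2-SVP to PBE0-D3(BJ)/def2-TZVP//B3LYP-D3(BJ)/def2-SVP the barrier, counted from the separated molecules, rises by 2.4 kcal/mol; both barriers are in electronic energy in the gas phase.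

One functional remains, again with two basis sets. With the first, the saddle point carries a barrier of 24.6 kcal/mol at ωB97X-D/6-311+G(d,p)//B3LYP-D3(BJ)/def2-SVP in the gas phase, in electronic energy, above the separated molecules. The two sides come with a -100.6 kcal/mol reaction energy at ωB97X-D/6-311+G(d,p)//B3LYP-D3(BJ)/def2-SVP in the gas phase, in electronic energy, between the separate, relaxed molecules of the two sides, and from B3LYP-D3(BJ)/def2-SVP to ωB97X-D/6-311+G(d,p)//B3LYP-D3(BJ)/def2-SVP the barrier, counted from the separated molecules, rises by 6.4 kcal/mol; both barriers are in electronic energy in the gas phase. With the second, the saddle point carries a barrier of 27.3 kcal/mol at ωB97X-D/def2-TZVP//B3LYP-D3(BJ)/def2-SVP in the gas phase, in electronic energy, above the separated molecules. Finally, the two sides come with a -99.8 kcal/mol reaction energy at ωB97X-D/def2-TZVP//B3LYP-D3(BJ)/def2-SVP in the gas phase, in electronic energy, between the separate, relaxed molecules of the two sides, and from B3LYP-D3(BJ)/def2-SVP to ωB97X-D/def2-TZVP//B3LYP-D3(BJ)/def2-SVP the barrier, counted from the separated molecules, rises by 9.1 kcal/mol; both barriers are in electronic energy in the gas phase.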